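`[C:4](=[O:1])([NH:6][c:2]1c2c(cccc2)oc1C(OC)=O)[CH2:7][S:3]c1c(cccc1)Br`

A: This molecule holds a benzofuran, a benzene ring fused to a furan ring, and one further benzene ring. The furan ring carries a methyl ester on one carbon and the nitrogen N6 on its neighbour, C2.

B: A chain links the two ring systems: N6 bears H6 and the carbonyl carbon C4, C4 bears the methylene carbon C7, and C7 bears the sulfur S3. That sulfur sits on the further benzene ring, with a bromine on the adjacent ring carbon. Here is the benzofuran amide: `[C:4](=[O:1])([NH:6][c:2]1c2c(cccc2)oc1C(OC)=O)[CH2:7][S:3]c1c(cccc1)Br`.

A: The moving part is the bond C4-N6, between the carbonyl carbon and the nitrogen on the ring. What kind of motion is this?

B: The motion is a rotation around the carbon-nitrogen bond in an N-aryl amide.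

A: What produced the numbers?

B: A neural network potential named OrbMol v2 supplied the energies and structures.

A: A forecaster went first. The forecaster had the drawing, the kind of step and a note on the starting form, and no number. It read C4-N6 as an amide bond with partial double character, and it reasoned that turning the bond broke the overlap of the nitrogen lone pair with the carbonyl, leaving the nitrogen pyramidalized and the bond stretched at the saddle point. It saw H6 beside O1 at the start, which put the ring carbon C2 opposite O1 and facing C7, the less favoured arrangement of a secondary amide, and it judged the end form, with C2 beside O1, to be the lower one, so that strain already present trimmed the barrier. It thought the electron-poor ring bearing the ester also drew on the lone pair and weakened what rotation had to lose, while the sulfur on C7 changed little. At the transition state, it reasoned, the freed lone pair could conjugate with the ring and the hydrogen bond from H6 to the ester carbonyl could hold. It therefore began from the tall climb of a simple alkyl amide in the gas phase, took some off for the aryl group and more for the strained start.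

B: Values are gas-phase electronic energy, measured from the starting form. The path takes a climb of 12.0 kcal/mol to the saddle point. The path began from one initial conformer.

A: What is the verdict on that climb?

B: For the barrier the forecast came to 13.0 kcal/mol, 1.0 kcal/mol too high.

A: How do the two ends compare?

B: The end minus the start comes to -0.6 kcal/mol, and the two count as level.

A: What happens along the axis and around the nitrogen?

B: C4-N6 moves from 1.38 Å through 1.46 Å at the top to 1.37 Å. On the axis at the transition state the forecaster named 1.44 Å, which is 0.02 Å too short. The sum of the three bond angles at N6 goes from 359° at the outset to about 340° at the top and to 360° at the finish. At the top C4-O1 reads 1.20 Å; it is 1.21 Å at the outset and 1.21 Å at the finish.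

A: How does the turn itself run?

B: The side of O1 is held by H6 at the outset and by C2 at the finish. The torsion angle O1-C4-N6-H6 runs from about 10° at the outset to 56° at the top and to about 175° at the finish. The dihedral angle O1-C4-N6-C2 goes from about 175° at the outset to -76° at the top and to about -5° at the finish. At the top H6 and C2 straddle the carbonyl plane and lean toward O1.

A: Does anything else move?

B: The group joined through C2-N6 turns as well. C4-C7 turns as well on the way. At the outset the torsion N6-C4-C7-S3 is about 65°, at the top 79°, at the finish about 30°.

A: Which route stayed outside the calculation?

B: Only one of the two ways over the top was followed.

A: What taught the calculation its energies?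

B: OrbMol v2 aims to copy ωB97M-V/def2-TZVPD.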